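Note to self, groups at the reacting atoms, read straight off the drawing: `O=[C:8]=[CH:1]/[CH:2]=[C:7](/c1cc(F)cc(F)c1)[CH:9]=[CH2:5]>>O=[C:8]1[CH2:5][CH:9]=[C:7](c2cc(F)cc(F)c2)[CH:2]=[CH:1]1`. C7 carries the one substituent on the chain, a phenyl ring with two fluorine atoms, each meta to the ring carbon bonded to C7. C8 carries the ketene oxygen. C1, C2 and C9 carry one hydrogen each, and C5 is the methylene end of the chain with two hydrogens. As drawn, from left to right, this step is a six-electron ring closure of a dienylketene to a cyclohexa-2,4-dienone.

Now the reactant atom by atom. The chain runs C8, C1, C2, C7, C9, C5. C8 is the ketene carbon, double-bonded to oxygen on one side and to C1 on the other. C1 is joined by a single bond to C2, C2 is double-bonded to C7, C7 is joined by a single bond to C9, and C9 is double-bonded to C5. So the reactant is an open chain, with the ketene carbon at one end and the methylene carbon at the other.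

Next, the changes between the two drawings. C8-C5 forms, and it is the one new bond, joining the two ends of the chain. Nothing breaks outright. The other five bonds along the chain each change order. C8-C1 drops to a single bond, C2-C7 drops to a single bond, and C9-C5 drops to a single bond. C1-C2 rises to a double bond, and C7-C9 rises to a double bond. The carbon-oxygen double bond appears on both sides of the arrow, and the difluorophenyl ring stays on C7 throughout.

Reading the product the same way, its new ring has six atoms: C8, C5, C9, C7, C2 and C1. C8 is now a ring ketone carbon, flanked by C5 and C1. C5 keeps its two hydrogens and is now a ring methylene between C8 and C9. C7 lies opposite C8 in the ring, three bonds away in either direction, and still bears the aryl group, with C2 and C9 as its ring neighbours. No atom enters or leaves, so reactant and product are isomers.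

Energies are electronic, at B3LYP-D3(BJ)/def2-SVP in the gas phase, counted from the minimum at the reactant end of the path; how far a bond has come means the share made of its change in Wiberg bond order between the path's two ends. The step has a barrier of 6.9 kcal/mol and a reaction energy of -27.8 kcal/mol. At the saddle point C8-C5 measures 2.20 Å (bond order 0.28). At the saddle point the forming bond has come 28% of its way; its class, 94 steps computed alike, has a median of 28%, with eight of ten from 25% to 29%: this step lies at that median. These steps split at their median reaction energy, -28.2 kcal/mol: the more downhill half has its saddle points at a median of 27%, the other half at 28%: within a point of each other: in this class the two halves do not part; this step is of the less downhill half. Its class beside two others computed alike, in the order of their median reaction energies; each gives that median and the median of how far the bonds have come at the saddle points: 165 steps of the kind a Curtius rearrangement: -47.7 kcal/mol, 35%; this step's own class, 94 steps: -28.2 kcal/mol, 28%; 509 steps of the kind a Cope rearrangement: -2.0 kcal/mol, 49%. In this step's class the bonds have come within 3 points of the class's median in eight of ten or more of the steps: so much to allow for on a next step of the class. At the more reliable ωB97M-V/def2-TZVP the median reaction energy for the Curtius rearrangement would be about -56 kcal/mol in place of -47.7 kcal/mol.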